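`COc1ccc([C:6]#[N+:4][N-:2]C)cc1.CS[C:7]#[CH:3]`

The forecaster thought of a chain with two reactive ends, C6 carrying the methoxyphenyl group and N2 carrying a methyl.

The reaction as drawn is `COc1ccc([C:6]#[N+:4][N-:2]C)cc1.CS[C:7]#[CH:3]>>COc1ccc(-[c:6]2[n:4][n:2](C)[c:7](SC)[cH:3]2)cc1`. The step drawn here, read from left to right, is a 1,3-dipolar cycloaddition of a nitrile imine to an alkyne. Partner A is `C[N-:2][N+:4]#[C:6]c1ccc(OC)cc1`, which bears N2, N4 and C6, and partner B is `[CH:3]#[C:7]SC`, which bears C3 and C7.

What can be read off the drawing? In partner A the chain runs from C6 through N4 to N2. In partner B, C3 carries a hydrogen and C7 carries the methylthio group. On the product side C6 is bonded to C3 and N2 is bonded to C7. These two new bonds close a five-membered ring, and the methoxyphenyl group and the methyl stay where they were.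

How high should the climb be? The forecaster reasoned that the methoxyphenyl group and the thioether would both act as donors. The frontier-orbital match should then be moderate, and the barrier should stand above that of an activated alkyne. It also thought the dipole highly reactive, and it judged the alkyne a good partner. The forecaster concluded with a single figure for the climb from the complex of the two partners.

How long should the two forming bonds be at the transition state? The forecaster expected them to be quite unequal. It expected C6-C3 to be the shorter contact and N2-C7 the longer one. It thought the nitrogen end poor at forming a bond early.

What should the transition state look like as a whole? The forecaster expected an early structure, because it thought the reaction strongly exothermic. It expected both partners to stay close to their isolated geometries there. It pictured the long N2-C7 contact as the mark of that early structure.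

Now to the calculation, and to the frontier orbitals of the two partners. Partner A has the HOMO of partner A at -5.7 eV at B3LYP-D3(BJ)/def2-SVP and the LUMO of partner A at -1.1 eV at B3LYP-D3(BJ)/def2-SVP. Partner B has the HOMO of partner B at -6.2 eV at B3LYP-D3(BJ)/def2-SVP and the LUMO of partner B at -0.1 eV at B3LYP-D3(BJ)/def2-SVP. The gap from the HOMO of partner B to the LUMO of partner A at B3LYP-D3(BJ)/def2-SVP, 5.1 eV, is smaller than the gap from the HOMO of partner A to the LUMO of partner B at B3LYP-D3(BJ)/def2-SVP, 5.5 eV.

How many stages does the path take? The path runs in one stage.

How high is the climb, then? Energies are given in electronic energy at ωB97M-V/def2-TZVP//B3LYP-D3(BJ)/def2-SVP in the gas phase, unless something else is named, and a barrier is counted from the complex of the two partners. The calculation arrives at a barrier in electronic energy above the complex of the two partners at ωB97M-V/def2-TZVP//B3LYP-D3(BJ)/def2-SVP in the gas phase that comes to 8.0 kcal/mol. The blind forecast of 12.0 kcal/mol for the barrier in electronic energy above the complex of the two partners at ωB97M-V/def2-TZVP//B3LYP-D3(BJ)/def2-SVP in the gas phase came out 4.0 kcal/mol too high. Between the two ends of the path stands a reaction energy in electronic energy between the minima at the two ends of the path at ωB97M-V/def2-TZVP//B3LYP-D3(BJ)/def2-SVP in the gas phase that comes to -109.9 kcal/mol.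

What are the distances at the saddle point? The new carbon-carbon contact comes first to hand, and the optimised structure has C6-C3 measuring 2.30 Å at the transition state. The forecast of 2.20 Å for C6-C3 came out 0.10 Å too short, which counts as a hit.

The contact between nitrogen and the sulfur-bearing carbon is the next question. Here the computed geometry has N2-C7 measuring 2.53 Å. The forecast of 2.55 Å for N2-C7 came out 0.02 Å too long, which counts as a hit.

What do these two contacts become in the ring? The path ends with C6-C3 measuring 1.42 Å at the product end of the path and N2-C7 measuring 1.37 Å.

How far has the electronic structure moved at the saddle point? The charges are IAO charges and the bond orders are of Wiberg's kind, in the IAO basis, at B3LYP-D3(BJ)/def2-SVP. For the carbon end of the chain, beside C6 with a charge of -0.07 e at the reactant end of the path stands C6 with a charge of 0.01 e at the transition state. For the nitrogen end, beside N2 with a charge of -0.26 e at the reactant end of the path stands N2 with a charge of -0.22 e at the transition state. On the alkyne, beside C3 with a charge of -0.24 e at the reactant end of the path stands C3 with a charge of -0.27 e at the transition state, and beside C7 with a charge of -0.20 e at the reactant end of the path stands C7 with a charge of -0.21 e at the transition state.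

What do the bonds themselves say? Within the partners the calculation has an N4-N2 bond order of 1.48, a C6-N4 bond order of 2.02 and a C3-C7 bond order of 2.56. Between the partners it has a C6-C3 bond order of 0.23 and an N2-C7 bond order of 0.15. C6-C3 stands at 17% of its change in bond order, and N2-C7 stands at 12% of its change in bond order. On average the two forming bonds stand at 14% of their change in bond order. The blind forecast that the transition state would be early holds: the saddle point is early.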